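As drawn in `CO/[CH:7]=[CH:4]/[CH:5]=[CH2:2].COC[CH:6]=[O:8]>>COC[C@@H:6]1[CH2:2][CH:5]=[CH:4][C@H:7](OC)[O:8]1`, a methoxy group sits directly on C7, and a methoxymethyl group sits directly on C6. As drawn, from left to right, this step is a hetero-Diels-Alder reaction of a diene with a heterodienophile. The diene, `[CH2:2]=[CH:5]/[CH:4]=[CH:7]/OC`, is a chain of four carbons, C2, C5, C4 and C7, with double bonds between C2 and C5 and between C4 and C7, joined by a single bond between C5 and C4. Its methoxy oxygen is attached to the terminal carbon C7, whose double bond is drawn trans; the other terminus, C2, is a methylene end with two hydrogens and no substituent. C5 and C4, the inner carbons, each carry one hydrogen. The heterodienophile, `COC[CH:6]=[O:8]`, is an aldehyde: C6 is double-bonded to the oxygen O8 and carries one hydrogen and the methoxymethyl group. Two bonds must form, and they join the termini of the diene to the two ends of the carbonyl group: C2-C6 forms between the methylene end and the aldehyde carbon, and C7-O8 forms between the methoxy-bearing carbon and the aldehyde oxygen. Within the diene, C2-C5 drops to a single bond, C4-C7 drops to a single bond, and C5-C4 rises to a double bond. In the heterodienophile, C6-O8 drops to a single bond. The product, `COC[C@@H:6]1[CH2:2][CH:5]=[CH:4][C@H:7](OC)[O:8]1`, holds a new six-membered ring of five carbons and one oxygen, in which O8 links C6 to C7. C7 now bears two oxygens, its methoxy group and O8, and C6 bears the methoxymethyl group; both carbons are drawn as stereocentres. The geometries come from B3LYP-D3(BJ)/def2-SVP; the barriers, electronic energies in the gas phase, count from the separated molecules. 19.6 kcal/mol at M06-2X/def2-TZVP, 18.9 kcal/mol at ωB97M-V/def2-TZVP: this step's barrier moves by -0.7 kcal/mol between the two. Its class, 638 steps computed alike, has a median of -0.2 kcal/mol for that change, with eight of ten from -1.2 kcal/mol to +0.8 kcal/mol: this step lies inside that span. A small median move, -0.2 kcal/mol: on a next step of this class computed alike allow for 1.0 kcal/mol around the barrier at M06-2X/def2-TZVP with the median added: so near the sum came to the barrier at ωB97M-V/def2-TZVP in eight of ten or more of these steps. Held against this step: the sum, 19.4 kcal/mol, lies 0.5 kcal/mol from the barrier at ωB97M-V/def2-TZVP, 18.9 kcal/mol: inside the allowance.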